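`CC(=O)O[C:6]([CH:7]=[CH2:8])=[CH2:3].O=C/[CH:1]=[CH:2]/Cl`

The ring in which the bonds change has six atoms, C1, C2, C3, C6, C7 and C8, four of them from one molecule and two from the other. The four come from the diene `[CH2:8]=[CH:7][C:6](=[CH2:3])OC(C)=O`, whose carbon chain runs C3, C6, C7, C8. C3 and C8 are its two methylene ends, and C7 carries one hydrogen. C6 carries no hydrogen; it bears the acetoxy group, attached through the oxygen, so the only substituent of the diene stands on an inner carbon, next to C3 and C7. The other two atoms come from the alkene `O=C/[CH:1]=[CH:2]/Cl`. Its double bond joins C1 and C2. C1 bears the aldehyde group, C2 bears the chlorine, each of them also carries one hydrogen, and the aldehyde group and the chlorine stand on opposite sides of that double bond as drawn. In this step C8-C2 forms and C3-C1 forms, and these two new bonds close the ring. C7-C6 rises to a double bond, while C8-C7, C6-C3 and C2-C1 each drops to a single bond. Nothing is lost from either molecule. The transition state is endo, with the aldehyde's carbonyl group s-cis to the C2-C1 double bond. The product is the cyclohexene `CC(=O)O[C:6]1=[CH:7][CH2:8][C@H:2](Cl)[C@@H:1](C=O)[CH2:3]1`. The acetoxy group remains on C6, now a ring alkene carbon, and C7 is its partner in the ring double bond. C3 and C8 are ring methylene carbons. The aldehyde group remains on C1 and the chlorine on C2, so these two groups stand on neighbouring ring carbons, each of which has a defined configuration as drawn. C3 lies between C1 and C6 in the ring, and C8 lies between C2 and C7.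

A card of this reaction's class is counted over 49 reactions that we have computed ourselves, each with a path that joins its two ends; each is, as drawn, a Diels-Alder reaction; all of them are computed here along the path that puts the dienophile's carbonyl, cyano or nitro group endo (under the diene, towards its two inner carbons) and places the carbon that bears it 1,3 to the diene's substituted carbon on the new ring, and pair a 2-substituted open-chain diene with an (E)-1,2-disubstituted alkene. The level is ωB97M-V/def2-TZVP//B3LYP-D3(BJ)/def2-SVP in the gas phase, the energies are electronic, and a barrier counts from the separated molecules. The card's barriers have a median of 19.3 kcal/mol; eight of ten lie between 15.5 kcal/mol and 25.4 kcal/mol. Tried on its own members, each left out in turn, the median of the others misses the calculated barrier by 3.1 kcal/mol on the mean; 37% of these estimates lie within two kcal/mol. Left out in its turn, this reaction is given 19.3 kcal/mol. The calculation gives a barrier of 16.1 kcal/mol. This barrier lies inside the span in which eight of ten of the card's barriers lie. The estimate missed by 3.2 kcal/mol, too high; that is about as large as the card's mean error of 3.1 kcal/mol. At the saddle point, for C8-C2 the card's middle eight tenths run from 2.07 Å to 2.22 Å, the card's estimate is 2.15 Å, the calculated length 2.08 Å; for C3-C1 the card's middle eight tenths run from 2.24 Å to 2.47 Å, the card's estimate is 2.32 Å, the calculated length 2.44 Å. The saddle point is early, judged by how far the bond changes have come.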